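The structures as drawn already name the groups around the reacting atoms: `CC(=O)[C:5](C)=[N+:9]=[N-:1].COC[CH:8]=[S:6]>>COC[C@H:8]1[N:1]=[N:9][C@@:5](C)(C(C)=O)[S:6]1`. C5, the carbon of the diazo group, carries a methyl group and a carbonyl group that bears a further methyl group. It is bonded to N9, and N9 to the terminal nitrogen N1. In the other partner, C8 is the carbon of the thiocarbonyl group, double-bonded to S6, and it carries one hydrogen and a methoxymethyl group. As drawn, from left to right, this step is a 1,3-dipolar cycloaddition of a diazo compound to a thiocarbonyl group.

On the right of the arrow, C5-S6 and N1-C8 are new bonds, so two bonds form and a ring of five atoms closes, made up of C5, N9, N1, C8 and S6. C5-N9 drops to a single bond, and S6-C8 drops to a single bond.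

The saddle point between these two sides was located at B3LYP-D3(BJ)/def2-SVP, where the minima on both sides were optimised as well; every other level in this discussion is a single point on those geometries. At that saddle point the reacting atoms form a ring of five atoms, and the arrangement is s-cis: the oxygen of the non-reacting carbonyl group on C5 lies on the same side of its bond to C5 as the double bond C5-N9.

What remains open is numerical. How high is the barrier at the level of the geometry? What does each other level do to that number? And what becomes of the reaction energy?

For what comes next, unless something else is named, barriers are counted from the separated molecules and given in electronic energy, in the gas phase, at B3LYP-D3(BJ)/def2-SVP. For the first of the four other levels, in electronic energy in the gas phase, the change from B3LYP-D3(BJ)/def2-SVP to B3LYP/6-31G(d)//B3LYP-D3(BJ)/def2-SVP raises the barrier, counted from the separated molecules, by 9.8 kcal/mol. For the second, in electronic energy in the gas phase, the change from B3LYP-D3(BJ)/def2-SVP to PBE0-D3(BJ)/def2-TZVP//B3LYP-D3(BJ)/def2-SVP raises the barrier, counted from the separated molecules, by 2.2 kcal/mol. For the third, in electronic energy in the gas phase, the change from B3LYP-D3(BJ)/def2-SVP to ωB97M-V/def2-TZVP//B3LYP-D3(BJ)/def2-SVP raises the barrier, counted from the separated molecules, by 3.4 kcal/mol. For the fourth, in electronic energy in the gas phase, the change from B3LYP-D3(BJ)/def2-SVP to ωB97X-D/def2-TZVP//B3LYP-D3(BJ)/def2-SVP raises the barrier, counted from the separated molecules, by 7.3 kcal/mol.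

The barriers themselves stand in the same order of levels, with the level of the geometry at the head. On the geometries optimised at B3LYP-D3(BJ)/def2-SVP, the saddle point's and those of the minima on both sides, the barrier in electronic energy above the separated molecules in the gas phase comes to 2.0 kcal/mol at B3LYP-D3(BJ)/def2-SVP, 11.8 kcal/mol at B3LYP/6-31G(d), 4.2 kcal/mol at PBE0-D3(BJ)/def2-TZVP, 5.4 kcal/mol at ωB97M-V/def2-TZVP and 9.3 kcal/mol at ωB97X-D/def2-TZVP.

Now the reaction energies, taken in the same order. The calculation gives a reaction energy that comes to -29.0 kcal/mol in electronic energy between the separate, relaxed molecules of the two sides at B3LYP-D3(BJ)/def2-SVP in the gas phase. Next stands a reaction energy that comes to -20.6 kcal/mol in electronic energy between the separate, relaxed molecules of the two sides at B3LYP/6-31G(d)//B3LYP-D3(BJ)/def2-SVP in the gas phase. Then comes a reaction energy that comes to -32.5 kcal/mol in electronic energy between the separate, relaxed molecules of the two sides at PBE0-D3(BJ)/def2-TZVP//B3LYP-D3(BJ)/def2-SVP in the gas phase. The next single point yields a reaction energy that comes to -34.0 kcal/mol in electronic energy between the separate, relaxed molecules of the two sides at ωB97M-V/def2-TZVP//B3LYP-D3(BJ)/def2-SVP in the gas phase. The series closes with a reaction energy that comes to -29.0 kcal/mol in electronic energy between the separate, relaxed molecules of the two sides at ωB97X-D/def2-TZVP//B3LYP-D3(BJ)/def2-SVP in the gas phase.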